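`C[C:1](=[CH2:5])[CH2:8][CH2:2][CH3:7]`

Let us put the bonds on the board, one at a time. C5-H7 forms. C7-H7 breaks. C2-C8 breaks. Those are the three changes among the single bonds. Around them the double bonds move along: C2-C7 rises to a double bond, C1-C8 rises to a double bond, and C5-C1 drops to a single bond. The starting molecule is `C[C:1](=[CH2:5])[CH2:8][CH2:2][CH3:7]`, and we end with two fragments, `C[C:1]([CH3:5])=[CH2:8]` and `[CH2:7]=[CH2:2]`.

Now we trace the atoms that take part: C5, C1, C8, C2, C7 and H7, then round again to C5. At the saddle point these reacting atoms form a ring of six. The hydrogen travels from the methyl end of the chain to the methylene end of the double bond, and the chain splits between C8 and C2.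

The saddle point and the minima on both sides of it are optimised at B3LYP-D3(BJ)/def2-SVP in the gas phase. We keep those structures and ask the other two levels for energies on them. How high is the climb? By how much does the number move when we change the level, and in which direction?

Before any energy goes on the board we write down our convention: what follows is electronic energy at B3LYP-D3(BJ)/def2-SVP in the gas phase wherever nothing else is named, with each barrier counted from the minimum at the reactant end of the path.

We take the shifts before the barriers themselves, one level at a time. The calculation gives the following for the step to the Minnesota level: in electronic energy in the gas phase, the change from B3LYP-D3(BJ)/def2-SVP to M06-2X/def2-TZVP//B3LYP-D3(BJ)/def2-SVP raises the barrier, counted from the minimum at the reactant end of the path, by 4.2 kcal/mol. For the range-separated level we find that in electronic energy in the gas phase, the change from B3LYP-D3(BJ)/def2-SVP to ωB97M-V/def2-TZVP//B3LYP-D3(BJ)/def2-SVP raises the barrier, counted from the minimum at the reactant end of the path, by 5.7 kcal/mol.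

Then we write the barriers underneath, in the same order of levels. The calculation tells us that, with the saddle point and the minima on both sides kept as optimised at B3LYP-D3(BJ)/def2-SVP, the barrier in electronic energy above the minimum at the reactant end of the path in the gas phase comes to 55.4 kcal/mol at B3LYP-D3(BJ)/def2-SVP, 59.6 kcal/mol at M06-2X/def2-TZVP and 61.1 kcal/mol at ωB97M-V/def2-TZVP.

That leaves the other end of the path, where the two fragments lie. Where do they stand against the starting molecule? At the geometry's own level the calculation gives a reaction energy of 25.4 kcal/mol in electronic energy between the minima at the two ends of the path at B3LYP-D3(BJ)/def2-SVP in the gas phase. Next we have a reaction energy of 24.3 kcal/mol in electronic energy between the minima at the two ends of the path at M06-2X/def2-TZVP//B3LYP-D3(BJ)/def2-SVP in the gas phase. Beside these the calculation gives a reaction energy of 24.4 kcal/mol in electronic energy between the minima at the two ends of the path at ωB97M-V/def2-TZVP//B3LYP-D3(BJ)/def2-SVP in the gas phase.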